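`C[C@@H:4]1[CH:2]=[C:9](c2ncco2)[CH2:7][C:5]1=[O:8]>>C/[CH:4]=[CH:2]/[C:9](c1ncco1)=[CH2:7].[C-:5]#[O+:8]`

`C[C@H:4]1[CH:2]=[C:9](C=O)[CH2:7][C:5]1=[O:8]>>C/[CH:4]=[CH:2]/[C:9](C=O)=[CH2:7].[C-:5]#[O+:8]`

As drawn, from left to right, either reaction is a cheletropic loss of carbon monoxide from a cyclic ketone to a diene.

The single change between the two structures is the group on C9: the oxazol-2-yl member carries an oxazole ring there, joined through the ring carbon that lies between its nitrogen and its oxygen, and the formyl member carries a carbon with a double bond to oxygen and one hydrogen. Each reactant is a five-membered ring ketone made up of C4, C2, C9, C7 and C5. C5 is the carbonyl carbon, double-bonded to O8; C4 bears a methyl group and one hydrogen; C7 is a methylene; C2 and C9 are joined by the ring's double bond. In both members C4-C5 and C7-C5 break, and no new bond forms between atoms that were apart. C4-C2 rises to a double bond, C9-C7 rises to a double bond, C5-O8 rises to a triple bond, and C2-C9 drops to a single bond. The changed group stands on C9, an atom that keeps all its neighbours and lies next to C7, which loses its bond to C5. The products are carbon monoxide, from C5 and O8, and an open-chain diene with the group still on C9, a methylene end at C7 and the methyl group on C4.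

No lower barrier is named where the two lie within 1.0 kcal/mol; the zero of both barriers is the reactant at its lowest located minimum; no structure is optimised anew in the solvent model: the geometries are the gas-phase ones; every barrier below is an electronic energy at B3LYP-D3(BJ)/def2-SVP.

In the gas phase one finds a barrier of 51.4 kcal/mol for the oxazol-2-yl member and of 49.6 kcal/mol for the formyl member, a gap of 1.8 kcal/mol with the formyl member as the lower.

In a conductor-like polarizable continuum model of toluene, the oxazol-2-yl member has a barrier of 52.4 kcal/mol and the formyl member one of 50.6 kcal/mol, a gap of 1.8 kcal/mol with the formyl member as the lower.

Going from the gas phase to the conductor-like model of toluene, the barrier of the oxazol-2-yl member moves by +1.0 kcal/mol, that of the formyl member by +1.0 kcal/mol; the gap, the formyl member's barrier less the oxazol-2-yl member's, stays at -1.8 kcal/mol: no move, to the tenth.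

Taking the counted pairs of the class together, 320 pairs of 264 reactions, the same change of medium moves a barrier by 1.1 kcal/mol in the median and a pair's gap by 0.1 kcal/mol, sizes without sign; eight of ten gaps move by 0.3 kcal/mol or less; counted over the 131 pairs whose gap is called in the gas phase: the same order in the conductor-like model of toluene in 122, the other order in none, too close to call in 9; this pair is among those counted.

If a further pair of this class is in question, carry the gap over from the gas phase to the conductor-like model of toluene unchanged and allow 0.3 kcal/mol, which covers eight cases of ten; the barriers themselves move at least twice as far: 1.1 kcal/mol in the median against 0.1 kcal/mol; these numbers are on the change of medium alone, not on how true the continuum model is.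

This pair's own move of the gap, 0.0 kcal/mol, lies within the 0.3 kcal/mol of eight in ten; and the order stands: the lower barrier is the formyl member's in the gas phase and in the conductor-like model of toluene.

How often such an estimate holds was counted on some computed cases of the class; for further cases it may hold less often.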